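Forecast first. On seeing the structures the forecaster thought of an amino-stabilised singlet carbene. It reasoned that the nitrogen lone pair feeds the empty orbital on the carbene carbon, and that this carbon keeps a filled lone pair of its own.

What the drawings say on their own: the reactant is `O=[CH:7][CH:5](O)[C-:9]=[NH2+:3]` and the product is `O=[CH:7]/[C:9]([NH2:3])=[CH:5]/O`. C7 is the aldehyde carbon. In the reactant it hangs on C5, the carbon with the hydroxyl group. In the product it hangs on C9, the carbon that bears the nitrogen N3. C9-C7 forms and C5-C7 breaks. C9, C5 and C7 are the reacting atoms, so the transition state is a ring of three atoms. C9-N3 drops to a single bond. C9-C5 rises to a double bond.

Back to the forecast, on the barrier. The forecaster pictured the lone pair on C9 reaching for the carbonyl carbon while the leaving bond slides over to build the new double bond. The hydroxyl group was expected to steady any positive character that develops on its carbon. The forecaster argued that acyl groups should migrate easily, since the carbonyl carbon would be electrophilic and its pi system could bridge the two carbons. Against that, the forecaster held that the amino donation should make the carbene carbon a poorer electrophile than a bare carbene, so that the shift would have some barrier to cross. The guessed climb should therefore lie on the low side.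

On the position of the saddle point and on the lengths. The forecaster judged that the product would be a neutral, conjugated push-pull system, so the step should run strongly toward it. From that it reasoned that the transition state should come early. The leaving bond was expected to be stretched only a bit beyond a normal single bond, and the new bond was expected to be still long.

Now the calculation, geometry before energy. For reference, the path starts with C5-C7 at 1.52 Å at the reactant end of the path and finishes with C9-C7 at 1.45 Å at the product end of the path. At the saddle point the calculation gives 1.71 Å for C9-C7 and 1.68 Å for C5-C7 at the transition state. Side by side, C9-C7 at the transition state, 1.71 Å, and C5-C7, 1.68 Å, are about the same.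

A note on conventions for my later self: the charges are IAO charges and the bond orders are of Wiberg's kind, in the IAO basis, at B3LYP-D3(BJ)/def2-SVP. In the three-membered ring the calculation gives C9-C7 with a bond order of 0.65 at the transition state and C5-C7 with a bond order of 0.63. As for progress, C9-C7 has covered 58% of the way to its product bond order, and C5-C7 has covered 35% of the way to its product bond order. On the average, the two forming and breaking bonds have made 46% of their change in bond order on average. The carbene carbon carries a charge of -0.19 e on C9 at the reactant end of the path and a charge of -0.06 e on C9 at the transition state.

Then the energies, again with the convention up front: barriers are counted from the minimum at the reactant end of the path; unless something else is named they are given in electronic energy, in the gas phase, at ωB97M-V/def2-TZVP//B3LYP-D3(BJ)/def2-SVP. For the formyl shift the calculation gives a barrier of 22.7 kcal/mol in electronic energy above the minimum at the reactant end of the path at ωB97M-V/def2-TZVP//B3LYP-D3(BJ)/def2-SVP in the gas phase. Across the whole step it gives a reaction energy of -34.8 kcal/mol in electronic energy between the minima at the two ends of the path at ωB97M-V/def2-TZVP//B3LYP-D3(BJ)/def2-SVP in the gas phase.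

Verdicts, item by item. On the height of the climb: the blind forecast of 12.0 kcal/mol for the barrier in electronic energy above the minimum at the reactant end of the path at ωB97M-V/def2-TZVP//B3LYP-D3(BJ)/def2-SVP in the gas phase came out 10.7 kcal/mol too low. On where the saddle point sits along the path: the blind forecast that the transition state would be early does not hold: the saddle point is central. On the new bond: the blind forecast of 1.95 Å for C9-C7 at the transition state came out 0.24 Å too long. On the leaving bond: the forecast of 1.75 Å for C5-C7 came out 0.07 Å too long, which counts as a hit.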